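How high is the barrier for `FC(F)(F)[C:10]([CH:2]=[C:6]=[O:8])=[O:9].COC(OC)[C:4](C)=[O:3]>>COC(OC)[C@:4]1(C)[O:9][C:10](C(F)(F)F)=[CH:2][C:6](=[O:8])[O:3]1`, and which bonds have to change on the way?

Two bonds have to be made, O9-C4 and C6-O3. No bond on the list is lost outright, but the bonds around the new ones have to be rewritten: C10-C2 rises to a double bond, while O9-C10, C2-C6 and C4-O3 each drop to a single bond.

Now look at where those atoms sit. In the ketene `[O:8]=[C:6]=[CH:2][C:10](=[O:9])C(F)(F)F`, the carbonyl oxygen O9 is bonded to C10, which also bears the trifluoromethyl group. C10 is bonded to the CH carbon C2, and C2 to C6, the carbon that carries O8. Read along O9, C10, C2 and C6, and the bonds as drawn run double, single, double, so O9 and C6 are the two ends of a four-atom stretch. The ketone `COC(OC)[C:4](C)=[O:3]` offers the double bond between C4 and O3, and C4 carries a methyl group and a dimethoxymethyl group.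

Join the ends of the stretch to that carbonyl group, O9 to C4 and O3 to C6, and a ring of six atoms closes: C4, O9, C10, C2, C6, O3, and back to C4. Three double bonds among these ring atoms are drawn on the left, and on the right one stands in the ring, between C10 and C2, with two new single bonds in place. C4 ends up with four single bonds, to O9, O3, the methyl carbon and the dimethoxymethyl carbon, and it is a stereocentre as drawn. C6 now bears O8 and O3, an ester group within the ring, and O8-C6 is drawn double on both sides. The trifluoromethyl group stays on C10, outside the ring.

What remains is the height of the saddle point between the two sides.

Each number in a solvent rests on single points at the gas-phase geometries, in electronic energy at B3LYP-D3(BJ)/def2-SVP, and is set against the gas phase; the barrier is counted from the complex of the two partners; up to 0.5 kcal/mol counts as about the same. The calculation finds a barrier of 4.8 kcal/mol in the gas phase for this ring closure. For acetonitrile, the conductor-like model raises the barrier by 0.7 kcal/mol; SMD raises it by 0.1 kcal/mol: the second counts as about the same as in the gas phase. For toluene, the conductor-like model raises the barrier by 0.4 kcal/mol; SMD leaves it unchanged to the tenth of a kcal/mol: both count as about the same as in the gas phase. Acetonitrile and toluene leave the barrier about where the other does, 0.3 kcal/mol apart, both in the conductor-like model. By charge is meant the IAO charge. The labelled atoms are O9, C10, C2, C6 and O8 of the ketene and C4 and O3 of the ketone; at them O9-C4 and C6-O3 form, C10-C2 rises to a double bond, and O9-C10, C2-C6 and C4-O3 drop to single bonds. Signs aside, the labelled atoms bear about as much charge at the transition state as at the reactant end of the path. Take 100 steps computed alike whose labelled atoms bear about as much charge, signs aside, at the transition state: acetonitrile in the conductor-like model lowers the barrier in 46 of them, leaves it about the same in 36 and raises it in 18; this step is among the 18 with the higher barrier; in SMD acetonitrile leaves this step's barrier about the same.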